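`CC[C:2]#[N+:4][N-:8]c1ccccc1.C[C:7]#[CH:6]>>CC[c:2]1[n:4][n:8](-c2ccccc2)[c:7](C)[cH:6]1`

`CC[C:2]#[N+:4][N-:8]c1ccccc1.CO[C:7]#[CH:6]>>CC[c:2]1[n:4][n:8](-c2ccccc2)[c:7](OC)[cH:6]1`

Taken from left to right as drawn, the one reaction is a 1,3-dipolar cycloaddition of a nitrile imine to an alkyne and so is the other.

The left-hand side starts the same way in both reactions: the one nitrile imine, a three-atom chain C2, N4, N8, with an ethyl group on C2, a phenyl ring on N8, a formal plus on N4 and a formal minus on N8. Its partner on that side is a terminal alkyne, with C6 as the end carbon bearing hydrogen and C7 as the inner carbon. The right-hand side is one neutral molecule built on a five-membered ring. That ring runs C2, N4, N8, C7, C6 and back to C2, and it holds two bonds that the left-hand side lacks: C2-C6 and N8-C7. Nothing between labelled atoms comes apart: what is gone is the triple bond in C2-N4 and in C6-C7, and each of these pairs stays joined as a ring bond. The formal charges on N4 and N8 are gone too. The two reactions part in one group, and it sits on C7. In the methyl member C7 carries a methyl group, and in the methoxy member it carries a methoxy group, bonded through its oxygen. On the left-hand side that group stands on the inner alkyne carbon. On the right-hand side it stands on the ring carbon bonded to N8 and C6, so in each member the group sits directly on an atom whose bonds change.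

Gas phase and electronic energy are common to the four reaction energies; the same structures, those optimised at B3LYP-D3(BJ)/def2-SVP, are used at both levels; reaction energies are ranked with their signs, the more negative being the lower, and not ranked at 1.0 kcal/mol or less apart; both reaction energies are defined alike: the difference between the separate, relaxed molecules of the two sides, with the left-hand side subtracted.

At B3LYP/def2-SVP the reaction energy of the methyl member is -96.6 kcal/mol and that of the methoxy member -106.3 kcal/mol: the methoxy member is lower in reaction energy by 9.7 kcal/mol.

For the reaction energy at B3LYP-D3(BJ)/def2-SVP the calculation returns -104.1 kcal/mol for the methyl member and -113.4 kcal/mol for the methoxy member; the two differ by 9.3 kcal/mol, with the methoxy member the lower.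

The methoxy member's reaction energy less the methyl member's equals the energy of an exchange on paper, in which the methoxy member's reaction runs forwards and the methyl member's backwards.

As the level changes, the methyl member's reaction energy shifts by -7.5 kcal/mol, the methoxy member's by -7.1 kcal/mol; the difference between the two changes by 0.4 kcal/mol, from -9.7 kcal/mol to -9.3 kcal/mol.

From 136 reactions of this class 114 pairs were formed and counted: a pair's difference changes by a median of 0.5 kcal/mol, against 7.9 kcal/mol for a reaction energy alone, both as sizes; in eight pairs out of ten the change is 1.4 kcal/mol or less; a lower member is named at B3LYP/def2-SVP in 94 pairs; at B3LYP-D3(BJ)/def2-SVP that member stays lower in 85, gives way in none, and the call is too close in 9; this pair is part of that count.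

If the pair is a new one of this class, the difference at B3LYP/def2-SVP is kept as the estimate at B3LYP-D3(BJ)/def2-SVP, with 1.4 kcal/mol either way covering eight cases out of ten; the ranking is kept in 85 of 94 ranked pairs; for a single reaction energy the median shift is 7.9 kcal/mol, two times the difference's 0.5 kcal/mol or more; the accuracy of either level is not what these counts test.

This pair's own difference changes by 0.4 kcal/mol between the two settings, within the rule's 1.4 kcal/mol; the ranking is the same both times: the methoxy member lies lower at B3LYP/def2-SVP and at B3LYP-D3(BJ)/def2-SVP.

How often such an estimate holds was counted on some computed cases of the class; for further cases it may hold less often.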